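Let us begin with what the forecaster could see, and what it could not. It had the two drawn structures, the list of bonds that change, the method and the medium. It had no number from the calculation. You have the same drawings in front of you: the reactant `C[N:3]1[C:7](C)=[C:4](N)[C@:8]1(C)N` and the product `C/[N:3]=[C:7](C)\[C:4](N)=[C:8](/C)N`.

What do the drawings say? The reactant holds a ring of four atoms: N3, C7, C4 and C8. N3 bears a methyl group, C7 bears a methyl group, C4 bears an amino group, and C8 bears a methyl group and an amino group. Between reactant and product, C8-N3 breaks. C7-N3 rises to a double bond, C4-C7 drops to a single bond, and C4-C8 rises to a double bond. No new bond appears, and the product is one open chain.

How did the forecaster reason from there? The forecaster pictured the opening as a single motion in which the electrons of the breaking bond would feed into the neighbouring double bond. It reasoned that the product should lie below the reactant in energy, since the small ring would be gone and the open chain would be conjugated. The forecaster thought that a bond between carbon and nitrogen would be weaker than one between two carbons. It reasoned that the amino group on C8 would push electron density toward the loosening bond and would steady a partial positive charge on C8. The forecaster concluded that the barrier should be cut by these effects. It reasoned further that the saddle point should come early, because the product was expected to sit well below the reactant and the amino groups were expected to act early. The breaking bond was expected to be only moderately stretched there.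

Now to the calculation, geometry before energy. At the saddle point the reacting atoms form a ring of four atoms, and the calculation gives a C8-N3 distance of 2.25 Å at the transition state. A word on definitions: charges are IAO charges and bond orders are Wiberg bond orders in the IAO basis, at B3LYP-D3(BJ)/def2-SVP on the data set's geometries. For the four changing bonds the calculation gives C8-N3 with a bond order of 0.39 at the transition state, C4-C8 with a bond order of 1.13 and C4-C7 with a bond order of 1.53. The fourth is C7-N3 with a bond order of 1.27. How far has the breaking bond come? C8-N3 stands at 60% of its change in bond order. On the two atoms of that bond, the calculation gives C8 with a charge of 0.17 e and N3 with a charge of -0.40 e.

How high is the climb? A convention comes before the answer: the level is B3LYP-D3/TZVP in the gas phase and the energies are given in electronic energy, unless something else is named; a barrier is counted from the reactant as the data set optimised it on its own. The RGD1 data set reports no path followed from this saddle point at a DFT level; it assigned the saddle point to this reaction with a trained classifier; the energies, at B3LYP-D3/TZVP, are the set's own, and the bond orders and charges are ours, at B3LYP-D3(BJ)/def2-SVP on the set's geometries. The data set lists this step in the opposite direction: the side told here as the reactant is the one that it lists as the product, and the barrier told here is counted from the data set's own energies of the saddle point and of that side. For the ring opening the calculation gives a 26.4 kcal/mol barrier in electronic energy at B3LYP-D3/TZVP in the gas phase (above the reactant as the data set optimised it on its own). Between the two sides it gives a reaction energy in electronic energy at B3LYP-D3/TZVP in the gas phase (between the molecules of the two sides, each as the data set optimised it on its own) that comes to -17.7 kcal/mol. For the way back, the closing of the ring, it gives a reverse barrier of 44.2 kcal/mol in electronic energy at B3LYP-D3/TZVP in the gas phase (above the product as the data set optimised it on its own).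

Now you can go through the items one by one. On the barrier: the blind forecast of 21.0 kcal/mol for the barrier in electronic energy at B3LYP-D3/TZVP in the gas phase (above the reactant as the data set optimised it on its own) lies 5.4 kcal/mol under the calculated value. On the length of the breaking bond: the blind forecast of 2.05 Å for C8-N3 at the transition state is 0.20 Å shorter than the calculated value. On the position of the saddle point: the blind forecast that the transition state would be early does not hold: the transition state is late.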